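What does one see first in `CS[c:8]1o[cH:7][cH:5][cH:1]1.CO/[CH:9]=[CH:4]/C#N>>CO[C@H:9]1[C@H:7]2O[C@:8](SC)([CH:1]=[CH:5]2)[C@@H:4]1C#N`? The forecaster thought first of a furan ring meeting a double bond, and it pictured both new carbon-carbon bonds closing in a single pass. It reasoned that the methylthio group on C8 should push electron density toward the far terminus, C7. On the other molecule, the forecaster argued that the cyano group on C4 and the methoxy group on C9 would work in one direction and should leave C9 as the electrophilic end. The contact of C7 with C9 was therefore expected to be the tighter of the two at the top of the path, while the contact of C8 with C4 was expected to stay long. On the barrier, the forecaster reasoned that the ring's lost stabilisation would add cost, and it thought that the substituents on both molecules should bring the frontier levels closer and give some of that cost back. With one contact tight and the other long, the forecaster concluded that the saddle point would sit midway along the path.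

Before any of this can be checked, names are needed: partner A is `CS[c:8]1[cH:1][cH:5][cH:7]o1`, which bears C1, C5, C7 and C8, and partner B is `CO/[CH:9]=[CH:4]/C#N`, which bears C4 and C9. As drawn, C8-C4 forms and C7-C9 forms, and the reacting atoms make a ring of six at the endo transition state.

How long is the contact at the sulfur-bearing carbon? The optimised saddle point has C8-C4 measuring 2.32 Å at the transition state. On that distance, the forecast of 2.50 Å for C8-C4 was 0.18 Å too long. And the other contact? The same structure shows C7-C9 measuring 1.85 Å. The forecast of 2.15 Å for C7-C9 was 0.30 Å too long. For scale, the path ends with C8-C4 measuring 1.58 Å at the product end of the path and C7-C9 measuring 1.57 Å.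

A distance alone does not say how much bonding there is, and a second gauge has to be fixed: the bond orders are of Wiberg's kind, in the IAO basis and the charges are IAO charges, at B3LYP-D3(BJ)/def2-SVP. By that gauge, the bond order of C8-C4 at the transition state, 0.32, is smaller than that of C7-C9, 0.60. How far along is each bond on its own scale? In the calculation, C8-C4 has made 34% of its change in bond order at the transition state, and C7-C9 has made 64% of its change in bond order. The mean is what places the saddle point on the path: on average the two forming bonds stand at 49% of their change in bond order. As to the position, the blind forecast that the transition state would be central holds: the saddle point is central.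

Does charge pass between the molecules? At the same point partner A has given up 0.22 e of charge at the transition state. Which pair of frontier levels lies closer? Here the gap from the HOMO of partner B to the LUMO of partner A at B3LYP-D3(BJ)/def2-SVP, 7.3 eV, is larger than the gap from the HOMO of partner A to the LUMO of partner B at B3LYP-D3(BJ)/def2-SVP, 4.5 eV.

Only the height is left, and a height needs a convention: energies are given in electronic energy with zero-point energy at ωB97M-V/def2-TZVP//B3LYP-D3(BJ)/def2-SVP in the gas phase, unless something else is named, and a barrier is counted from the separated molecules. What does reaching the saddle-point geometry cost each molecule, and what comes back? The breakdown is that the 25.6 kcal/mol of electronic energy to distort partner A, the 21.5 kcal/mol of electronic energy to distort partner B and the electronic interaction energy of -25.5 kcal/mol between them add up to the barrier of 21.6 kcal/mol in electronic energy above the separated molecules at B3LYP-D3(BJ)/def2-SVP in the gas phase. Where does the path end in energy? The product side comes with a reaction energy of -7.1 kcal/mol in electronic energy with zero-point energy between the separate, relaxed molecules of the two sides at ωB97M-V/def2-TZVP//B3LYP-D3(BJ)/def2-SVP in the gas phase. Finally the climb itself, which the computation sets as a 26.6 kcal/mol barrier in electronic energy with zero-point energy above the separated molecules at ωB97M-V/def2-TZVP//B3LYP-D3(BJ)/def2-SVP in the gas phase. Against this value, the blind forecast of 23.0 kcal/mol for the barrier in electronic energy with zero-point energy above the separated molecules at ωB97M-V/def2-TZVP//B3LYP-D3(BJ)/def2-SVP in the gas phase was 3.6 kcal/mol too low.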